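`C[C@@H:1]1[CH:6]=[C:3](C(F)(F)F)[CH2:9][C:4]1=[O:2]>>C/[CH:1]=[CH:6]/[C:3](C(F)(F)F)=[CH2:9].[C-:4]#[O+:2]`

`C[C@@H:1]1[CH:6]=[C:3](c2ccc(Br)cc2)[CH2:9][C:4]1=[O:2]>>C/[CH:1]=[CH:6]/[C:3](c1ccc(Br)cc1)=[CH2:9].[C-:4]#[O+:2]`

Read from left to right, both reactions drawn here are of one class: each is a cheletropic loss of carbon monoxide from a cyclic ketone to a diene.

The single change between the two structures is the group on C3: a trifluoromethyl group in the trifluoromethyl member, a 4-bromophenyl group in the 4-bromophenyl member. Each starting molecule is a five-membered ring ketone, the ring running C1, C6, C3, C9, C4 and back to C1. C4 is the carbonyl carbon and carries O2. C1 is a stereocentre with a methyl group and one hydrogen. C9 is a methylene carbon, and C6 and C3 share the ring's double bond. In both members two bonds break, C1-C4 and C9-C4, the two that hold C4 in the ring. Among the four carbons left, C1-C6 rises to a double bond, C3-C9 rises to a double bond, and C6-C3 drops to a single bond; in the departing carbonyl group, C4-O2 rises to a triple bond. The changed group sits on C3, an atom with no breaking bond of its own, right next to C9, one end of a breaking bond. The products are carbon monoxide, made of C4 and O2, and an open-chain diene with the chain C1, C6, C3, C9. In the diene, C1 carries the methyl group, C3 the changed group, and C9 is a terminal methylene.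

No structure is optimised anew in the solvent model: the geometries are the gas-phase ones; the two barriers have the same kind of zero: the reactant at its lowest located minimum; at 1.0 kcal/mol or less a gap counts as too close to call; all barriers here are electronic energies from one level, B3LYP-D3(BJ)/def2-SVP. In the gas phase one finds a barrier of 51.5 kcal/mol for the trifluoromethyl member and of 52.9 kcal/mol for the 4-bromophenyl member: the two lie 1.4 kcal/mol apart, and the trifluoromethyl member has the lower barrier. In a conductor-like polarizable continuum model of acetonitrile the barrier is 53.2 kcal/mol for the trifluoromethyl member and 55.0 kcal/mol for the 4-bromophenyl member; between the two lies a gap of 1.8 kcal/mol, the trifluoromethyl member being the lower. Going from the gas phase to the conductor-like model of acetonitrile, the barrier of the trifluoromethyl member moves by +1.7 kcal/mol, that of the 4-bromophenyl member by +2.1 kcal/mol: the gap (the 4-bromophenyl member's barrier less the trifluoromethyl member's) goes from +1.4 kcal/mol to +1.8 kcal/mol and so moves by 0.4 kcal/mol. Across 320 counted pairs of 264 reactions in this class, the median size of a barrier's move is 2.0 kcal/mol, that of a gap's move 0.3 kcal/mol; 0.6 kcal/mol or less is the move of eight gaps in ten; of the 131 pairs whose gap is called in the gas phase, the order in the conductor-like model of acetonitrile is the same in 116, the reverse in none and too close to call in 15; this pair is one of those counted. For a further pair of this class, the gap in the gas phase stands for the gap in the conductor-like model of acetonitrile, give or take 0.6 kcal/mol in eight cases of ten; the barriers themselves move at least twice as far: 2.0 kcal/mol in the median against 0.3 kcal/mol; how true the continuum model is lies outside these numbers. With 0.4 kcal/mol, the move of this pair's gap lies within the allowance of 0.6 kcal/mol; the pair's order holds: the trifluoromethyl member has the lower barrier in the gas phase and in the conductor-like model of acetonitrile.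

How often such an estimate holds was counted on some computed cases of the class; for further cases it may hold less often.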